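The ring of atoms in which the bonds change can be read from the reaction as drawn: `FC(F)(F)[C:1]([C@@H:4](c1ccccc1)[CH2:2][CH:3]=[CH2:9])=[CH2:7]>>FC(F)(F)/[C:1](=[CH:4]\c1ccccc1)[CH2:7][CH2:9][CH:3]=[CH2:2]`. Follow it around and it holds six atoms: C7, C1, C4, C2, C3 and C9. At the transition state, this ring is a boat. The trifluoromethyl group stands on C1 and the phenyl group on C4. C9-C7 forms and C2-C4 breaks. C3-C2 rises to a double bond, as does C4-C1. C9-C3 drops to a single bond, as does C1-C7. As drawn, from left to right, this step is a Cope rearrangement.

What has to be known now? How high is the saddle point, and what exactly does that height measure? A height means nothing until its terms are fixed, and here the level is ωB97M-V/def2-TZVP//B3LYP-D3(BJ)/def2-SVP in the gas phase and the energies are given in electronic energy, unless something else is named; a barrier is counted from the reactant at its lowest located minimum. On those terms, the calculation finds a barrier in electronic energy above the reactant at its lowest located minimum at ωB97M-V/def2-TZVP//B3LYP-D3(BJ)/def2-SVP in the gas phase that comes to 45.0 kcal/mol.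

Can that bare figure stand for the barrier once the nuclei are allowed to move? Zero-point energy is the vibrational energy that a molecule keeps even in its lowest vibrational state. Adding it gives a barrier in electronic energy with zero-point energy above the reactant at its lowest located minimum at ωB97M-V/def2-TZVP//B3LYP-D3(BJ)/def2-SVP in the gas phase that comes to 43.8 kcal/mol. What of the heat terms? Enthalpy brings a barrier in enthalpy above the reactant at its lowest located minimum at ωB97M-V/def2-TZVP//B3LYP-D3(BJ)/def2-SVP in the gas phase that comes to 43.3 kcal/mol. And free energy? Here the calculation arrives at a barrier in free energy (harmonic, 1 atm) above the reactant at its lowest located minimum at ωB97M-V/def2-TZVP//B3LYP-D3(BJ)/def2-SVP in the gas phase that comes to 45.6 kcal/mol. Does the handling of the low modes count? The other treatment brings a barrier in free energy (low modes after Grimme, 1 atm) above the reactant at its lowest located minimum at ωB97M-V/def2-TZVP//B3LYP-D3(BJ)/def2-SVP in the gas phase that comes to 44.7 kcal/mol. The standard state remains to be checked. One choice brings a barrier in free energy (harmonic, 1 M) above the reactant at its lowest located minimum at ωB97M-V/def2-TZVP//B3LYP-D3(BJ)/def2-SVP in the gas phase that comes to 45.6 kcal/mol. The same choice with the other treatment brings a barrier in free energy (low modes after Grimme, 1 M) above the reactant at its lowest located minimum at ωB97M-V/def2-TZVP//B3LYP-D3(BJ)/def2-SVP in the gas phase that comes to 44.7 kcal/mol.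

A sceptic next holds the structures fixed and changes the method: what happens to the electronic barrier? On the geometries optimised at B3LYP-D3(BJ)/def2-SVP, the saddle point's and those of the minima on both sides, the barrier in electronic energy above the reactant at its lowest located minimum in the gas phase comes to 35.9 kcal/mol at B3LYP-D3(BJ)/def2-SVP, 41.7 kcal/mol at M06-2X/6-31G(d), 42.6 kcal/mol at M06-2X/def2-TZVP, 45.0 kcal/mol at ωB97X-D/6-311+G(d,p) and 45.0 kcal/mol at ωB97M-V/def2-TZVP. How large is each step away from the level of the geometry itself? For the first comparison, in electronic energy in the gas phase, the change from B3LYP-D3(BJ)/def2-SVP to M06-2X/6-31G(d)//B3LYP-D3(BJ)/def2-SVP raises the barrier, counted from the reactant at its lowest located minimum, by 5.8 kcal/mol. For the second, in electronic energy in the gas phase, the change from B3LYP-D3(BJ)/def2-SVP to M06-2X/def2-TZVP//B3LYP-D3(BJ)/def2-SVP raises the barrier, counted from the reactant at its lowest located minimum, by 6.8 kcal/mol. For the third, in electronic energy in the gas phase, the change from B3LYP-D3(BJ)/def2-SVP to ωB97X-D/6-311+G(d,p)//B3LYP-D3(BJ)/def2-SVP raises the barrier, counted from the reactant at its lowest located minimum, by 9.1 kcal/mol.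

Where does the step lead? The step has a reaction energy in electronic energy between the minima at the two ends of the path at B3LYP-D3(BJ)/def2-SVP in the gas phase that comes to -3.4 kcal/mol. It also has a reaction energy in electronic energy between the minima at the two ends of the path at ωB97M-V/def2-TZVP//B3LYP-D3(BJ)/def2-SVP in the gas phase that comes to -1.4 kcal/mol.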